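`C[C:1](=[O:4])[CH:8]=[C:3]=[O:6].CC(C)[C:9]#[CH:7]`

Two bonds have to be made, O4-C7 and C3-C9, and no atom has to leave: `C[C:1](=[O:4])[CH:8]=[C:3]=[O:6].CC(C)[C:9]#[CH:7]>>CC(C)[c:9]1[c:3](=[O:6])[cH:8][c:1](C)[o:4][cH:7]1`. As drawn, from left to right, this step is a [4+2] cycloaddition of an alpha-oxoketene with an alkyne to a 4H-pyran-4-one.

What are the two molecules on the left? One is the alpha-oxoketene `C[C:1](=[O:4])[CH:8]=[C:3]=[O:6]`. Its C1 carries a methyl group and the carbonyl oxygen O4, C8 carries one hydrogen, and C3, the central carbon of the ketene unit, carries O6. The other is the alkyne `[CH:7]#[C:9]C(C)C`. Its terminal carbon C7 carries one hydrogen, and C9 carries an isopropyl group.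

What stands on the right? The product `C[c:1]1[cH:8][c:3](=[O:6])[c:9](C(C)C)[cH:7][o:4]1` is one molecule, a six-membered ring with one oxygen atom in it and a carbonyl group on it. Its ring oxygen is O4, bonded to C1 and C7, and its carbonyl carbon is C3, bonded to C8 and C9, with O6 outside the ring.

Which bonds of the reactants change as drawn? O4-C1 drops to a single bond, and so does C8-C3. C1-C8 rises to a double bond. C7-C9, a triple bond in the alkyne, is a double bond in the ring.

Each reaction energy is taken between the separate, relaxed molecules of the two sides; the geometries come from B3LYP-D3(BJ)/def2-SVP and stay the same at both levels; all energies are electronic energies in the gas phase. This step's reaction energy is -64.0 kcal/mol at B3LYP-D3(BJ)/def2-SVP and -56.8 kcal/mol at ωB97M-V/def2-TZVP: the reaction energy shifts by +7.2 kcal/mol. Over 277 counted steps of this class, the shift has its median at +6.0 kcal/mol; +4.5 kcal/mol to +7.2 kcal/mol holds eight of ten; this step, one of those counted, lies at the upper end of that span. For a further step of this class, its reaction energy at B3LYP-D3(BJ)/def2-SVP plus 6.0 kcal/mol stands for the one at ωB97M-V/def2-TZVP, allowing 1.5 kcal/mol, that span's farthest reach from its median; the margin tells how well the one level can stand in for the other in this class, not how accurate either is. Worked on this step, -64.0 kcal/mol plus 6.0 kcal/mol makes -58.0 kcal/mol; the value computed at ωB97M-V/def2-TZVP is -56.8 kcal/mol; the difference, 1.2 kcal/mol, is inside the margin.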